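`O=[N+]([O-])c1ccc(C[CH2:2][C:7](=O)[CH:5]=[N+:8]=[N-:6])cc1>>[N:6]#[N:8].O=[N+]([O-])c1ccc(C[CH2:2][CH:5]=[C:7]=O)cc1`

`O=[C:7]([CH:5]=[N+:8]=[N-:6])[CH2:2]CC1CCC1>>[N:6]#[N:8].O=[C:7]=[CH:5][CH2:2]CC1CCC1`

Each of the two reactions drawn here, read from left to right, is a Wolff rearrangement.

One group separates the two starting materials: the chain ends in a benzene ring bearing a nitro group in the 4-nitrophenyl member, and in a four-membered carbon ring in the cyclobutyl member. The nitro group stands para to the chain, and the cyclobutyl ring is attached through one of its ring carbons. The rest of the molecule is shared. Each starting material is a diazo ketone: the carbonyl carbon C7 is bonded to the diazo carbon C5 on one side and to the methylene carbon C2 on the other. C5 carries one hydrogen and is bonded to N8, which is bonded to the end nitrogen N6. Beyond C2 comes one unlabelled methylene carbon, and this carbon carries the changed group. The group therefore sits on no reacting atom but on a neighbour of one; it stands two bonds from C2.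

The bond changes are the same in both members. C2-C7 breaks, C5-N8 breaks, and C2-C5 forms. C7-C5 rises to a double bond, N6-N8 rises to a triple bond, and C7 keeps its oxygen. The products are dinitrogen, made up of N6 and N8, and a ketene, in which C5 carries its hydrogen and the C2 chain and C7 is doubly bonded to both C5 and oxygen.

All barriers here come from one level, B3LYP-D3(BJ)/def2-SVP, in the gas phase; both kinds of energy are computed on one set of geometries, optimised at B3LYP-D3(BJ)/def2-SVP, with the harmonic frequencies from there; at 1.0 kcal/mol or less a gap counts as too close to call; the zero of both barriers is the reactant at its lowest located minimum; for the free energies every molecule counts as an ideal gas at 1 atm and 298.15 K.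

In electronic energy the barrier is 44.2 kcal/mol for the 4-nitrophenyl member and 43.6 kcal/mol for the cyclobutyl member; with 0.6 kcal/mol between the two, the barriers are too close to call.

In free energy the calculation gives 40.0 kcal/mol for the 4-nitrophenyl member and 38.8 kcal/mol for the cyclobutyl member; the cyclobutyl member's is the lower by 1.2 kcal/mol.

The change from electronic energy to free energy moves the 4-nitrophenyl member's barrier by -4.2 kcal/mol and the cyclobutyl member's by -4.8 kcal/mol; the gap, the cyclobutyl member's barrier less the 4-nitrophenyl member's, goes from -0.6 kcal/mol to -1.2 kcal/mol: a move of 0.6 kcal/mol.

Over 65 counted pairs, made of 69 reactions of this class, a gap moves by 1.0 kcal/mol in the median where a barrier moves by 5.0 kcal/mol (sizes alone), and by 1.9 kcal/mol or less in eight pairs of ten; taken over the 24 pairs whose gap is called in electronic energy: the same order in free energy in 16, the other order in 1, too close to call in 7; the class's count takes in this pair too.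

Where a further pair of the class comes in, the gap in free energy is estimated as the gap in electronic energy, plus or minus 1.9 kcal/mol in eight cases of ten; a barrier by itself moves by 5.0 kcal/mol in the median, at least twice as far as a gap (1.0 kcal/mol); what is counted is what the change of the kind of energy does to a pair's gap, not the error of the harmonic treatment.

With 0.6 kcal/mol, the move of this pair's gap lies within the allowance of 1.9 kcal/mol; and an order that cannot be called in electronic energy is called in free energy: the lower barrier is the cyclobutyl member's.

How often such an estimate holds was counted on some computed cases of the class; for further cases it may hold less often.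

Outside that comparison, on the same geometries, the more reliable ωB97M-V/def2-TZVP gives electronic barriers of 34.9 kcal/mol for the 4-nitrophenyl member and 33.4 kcal/mol for the cyclobutyl member.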